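Every bond stays in place through this step, and both ends share the same connectivity: `N[CH2:8][C@@H:7]1[C@H:1]([C@H:4]([OH:5])[C@H:11]([C@@H:6]([O:2]1)[O:10]c1cc(cc(c1)O)/C=C/c1cc(c(OC)cc1)O)[OH:3])[OH:9]`. The moving part is the ring C6-C11-C4-C1-C7-O2, closed through the single ring oxygen O2. What happens here is a tetrahydropyran ring passing out of its chair. C6 holds two oxygens, O2 inside the ring and O10 outside it, and O10 leads to a benzene ring that also bears a free hydroxyl group. An alkene joins that benzene ring to a second one, which carries a methoxy group beside a hydroxyl group. Around the moving ring, C11, C4 and C1 bear the hydroxyl groups O3, O5 and O9, and C7 bears the aminomethyl arm through C8. O10 on C6 is equatorial, O3 on C11 is equatorial, O5 on C4 is equatorial, O9 on C1 is equatorial and C8 on C7 is equatorial in the starting chair. OrbMol v2 (a neural network potential) supplied energies and coordinates.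

The forecaster began from the starting chair, judged it about as comfortable as this ring can be, and saw that leaving it had to drive the C6-C11, C11-C4, C4-C1 and C1-C7 bonds through eclipsed arrangements with no early gain for any substituent. It placed the top near a half-chair-like geometry, where it mistakenly thought the hydroxyls O3, O5 and O9 would eclipse one another (each is trans to the next, so they can eclipse only C-H bonds) and where the chain of neighbouring hydrogen bonds around the ring would be stretched or broken. The ring oxygen was taken to soften the torsions around C6 and C7 a little, while the crowded polar substituents added cost, and the second influence was judged to win. The aryloxy group on O10 was expected to swing away on its flexible link, with the stilbene portion a spectator, and a small reward was allowed if O10 moved towards an axial-like position and O2 could donate into the C6-O10 bond. The end was pictured as a twist-boat rather than a true boat, its cost partly repaid by new hydrogen bonds between hydroxyls brought closer across the ring and by the aminomethyl nitrogen on C8 accepting one from O9 or a neighbour.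

The potential stands in for ωB97M-V/def2-TZVPD. The calculation then followed the ring atoms along this one step, with every substituent free to adjust. The measure is gas-phase electronic energy, from the first minimum. The step climbs over a barrier of 7.8 kcal/mol. The path started from a single initial conformer. On the barrier the forecaster named 11.0 kcal/mol, which is 3.2 kcal/mol too high. The same profile gives 3.1 kcal/mol for the reverse step. The end lies 4.7 kcal/mol above the start. The guess of 6.0 kcal/mol for the end minus the start came out 1.3 kcal/mol too high. The ring begins as a chair and ends as a boat-like form. The total pucker of the ring is 0.58 Å in the chair, 0.56 Å at the top and 0.72 Å in the boat-like form. This is the first leg of a ring inversion; the way on to the other chair was not computed.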